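How far does this step's barrier shift between two kinds of calculation, and what should I allow for on the next step of its class?

Begin with what the structures carry at their reacting atoms: in `CC(=O)O/[CH:5]=[CH:1]/[CH:6]=[CH:9]/C.N#C[C:2]#[CH:8]>>CC(=O)O[C@H:5]1[CH:1]=[CH:6][C@@H:9](C)[C:2](C#N)=[CH:8]1`, an acetate group sits on C5 through its single-bonded oxygen, a methyl group sits on C9, a cyano group sits on C2, and C8 bears a hydrogen. The step drawn here, read from left to right, is a Diels-Alder reaction with an alkyne as the dienophile.

The left-hand molecule is the diene, a chain of four reacting carbons in the sequence C5, C1, C6, C9. As drawn, C1-C5 and C9-C6 are its two double bonds, C6-C1 is the single bond that joins them, and both double bonds are drawn trans. C5 and C9 are the ends of the chain, each with one hydrogen beside its substituent, and C1 and C6 each carry one hydrogen. The right-hand molecule is the alkyne, and C2-C8 is its triple bond. The cyano group is attached directly to C2, and its own carbon-nitrogen triple bond is untouched in the step. The acetate and methyl groups also come through unchanged.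

Two bonds form, C9-C2 and C5-C8, and nothing breaks. They join the chain end bearing the methyl group to the alkyne carbon bearing the cyano group, and the chain end bearing the acetate group to the alkyne carbon bearing the hydrogen. C6-C1 rises to a double bond, C1-C5 and C9-C6 each drop to a single bond, and C2-C8 is a double bond in the product. The product is a six-membered carbocycle in which C5 and C9 are now saturated ring carbons, each drawn with a defined configuration.

Both barriers are electronic energies in the gas phase, counted from the separated molecules, on geometries from B3LYP-D3(BJ)/def2-SVP. Between M06-2X/def2-TZVP and ωB97M-V/def2-TZVP this step's barrier moves by +0.4 kcal/mol: from 17.5 kcal/mol to 17.9 kcal/mol. The class's own record, 78 steps computed alike: a median move of +0.1 kcal/mol, eight of ten from -0.5 kcal/mol to +0.7 kcal/mol: this step lies inside that span. Between M06-2X/def2-TZVP and ωB97M-V/def2-TZVP the class's median move is small, +0.1 kcal/mol: on a next step of this class computed alike it is the allowance that counts: 0.6 kcal/mol around the barrier at M06-2X/def2-TZVP with the median added, as in eight of ten or more of these steps. For this step the sum is 17.6 kcal/mol and the barrier at ωB97M-V/def2-TZVP 17.9 kcal/mol: 0.3 kcal/mol apart, within the allowance.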